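Could you take me through what happens to the bonds in `CC(C)[C@@H:1]1[C:5](=O)[CH:2]=[C:3]1Cl>>CC(C)/[CH:1]=[C:3](/Cl)[CH:2]=[C:5]=O`, and tell me how far along its path the saddle point lies?

One bond has to break, and that is C5-C1. Three further bonds keep their atoms and change their order: C5-C2 rises to a double bond, C3-C1 rises to a double bond, and C2-C3 drops to a single bond.

As drawn, from left to right, this step is an electrocyclic ring opening of a cyclobutenone to a vinylketene.

Let us go through that slowly, with the structures in front of us. The reactant `CC(C)[C@@H:1]1[C:5](=O)[CH:2]=[C:3]1Cl` is a four-membered carbon ring. Going round it, its members are C1, C5, C2 and C3, and C3 closes back onto C1. The labelled form `CC(C)[C@@H:1]1[C:5](=O)[CH:2]=[C:3]1Cl` lets you check each atom in turn.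

Start at C1. It is a stereocentre as drawn, and it bears the isopropyl group and one hydrogen. Its neighbour C5 is the ketone carbon, so it carries the oxygen through a double bond. C2 bears one hydrogen and is joined to C3 by the ring's double bond. C3 bears the chlorine atom, which makes the ring's double bond a chlorinated one, with a hydrogen at its other end.

Now read the product `CC(C)/[CH:1]=[C:3](/Cl)[CH:2]=[C:5]=O` along its chain. The isopropyl group and the hydrogen are still on C1, and C1 now has a double bond to C3. C3 still holds the chlorine atom and is joined to C2 by a single bond. C2 still holds its hydrogen and has a double bond to C5. The chain ends at C5, which carries two double bonds, one to C2 and one to the oxygen it had from the start.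

So every substituent stays on the carbon that bore it in the ring. C1 is a stereocentre in the reactant alone, and the isopropyl group and the chlorine atom sit on the two ends of the new double bond. The ketone carbon and the chlorine-bearing carbon are both neighbours of C1 in the ring, and the chain keeps C3 as its link to C1.

With those bonds and groups in view, we can turn to the path, which was followed from the saddle point down to both ends.

How far a bond has come means the share that it has made of its change in Wiberg bond order between the path's two ends; energies are electronic, at B3LYP-D3(BJ)/def2-SVP, in the gas phase, counted from the minimum at the reactant end of the path. The barrier comes to 26.9 kcal/mol, the reaction energy to -0.3 kcal/mol. At the saddle point C5-C1 measures 2.14 Å (bond order 0.40). At the saddle point the breaking bond has come 59% of its way; its class, 632 steps computed alike, has a median of 59%, with eight of ten from 56% to 63%: this step lies inside that span. Cut in two at their median reaction energy, -1.5 kcal/mol, these steps part so: the half with the lower reaction energies has its saddle points at a median of 58%, the other half at 60%: in this class the bonds have come less far at the saddle points of the steps with the lower reaction energies; this step is of the half with the higher reaction energies. Its class beside two others computed alike, in the order of their median reaction energies; each gives that median and the median of how far the bonds have come at the saddle points: a 1,3-dipolar cycloaddition of a nitrile oxide to an alkyne, 118 steps: -76.2 kcal/mol, 18%; a retro-Diels-Alder loss of an alkene from a bicyclooctadiene to an arene, 43 steps: -10.3 kcal/mol, 50%; this step's class, 632 steps: -1.5 kcal/mol, 59%. Eight of ten or more of the steps of this step's class keep within 4 points of its median; allow for as much on a next step of the class; less far the lower that next step's reaction energy.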